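The nitrone `CC/[CH:8]=[N+:5](/C)[O-:1]` carries an ethyl group on C8 and a methyl group on N5, and O1 is its other reacting end. Its partner `O=[N+]([O-])/[CH:2]=[CH:4]/C(F)(F)F` has the nitro group on C2 and the trifluoromethyl group on C4, and these two carbons are joined by a double bond. Each end of the nitrone must find one alkene carbon, and two pairings are open.

The first pairing is drawn as `CC/[CH:8]=[N+:5](/C)[O-:1].O=[N+]([O-])/[CH:2]=[CH:4]/C(F)(F)F>>CC[C@@H:8]1[N:5](C)[O:1][C@@H:2]([N+](=O)[O-])[C@@H:4]1C(F)(F)F`. Here C8-C4 forms and O1-C2 forms, and the nitro-bearing carbon ends up bonded to oxygen. The second pairing is drawn as `CC/[CH:8]=[N+:5](/C)[O-:1].O=[N+]([O-])/[CH:2]=[CH:4]/C(F)(F)F>>CC[C@H:8]1[N:5](C)[O:1][C@@H:4](C(F)(F)F)[C@@H:2]1[N+](=O)[O-]`. Here C8-C2 forms and O1-C4 forms, and the nitro-bearing carbon ends up bonded to carbon. In both pairings C8-N5 drops to a single bond, and C2-C4 drops to a single bond. Each pairing closes a ring of five atoms and comes in two forms, named endo and exo with the nitro group as the reference. That makes four paths: the endo nitro-bearing carbon at oxygen path, the exo nitro-bearing carbon at oxygen path, the exo nitro-bearing carbon at carbon path and the endo nitro-bearing carbon at carbon path. Their products, in that order, are `CC[C@H]1[C@@H](C(F)(F)F)[C@H]([N+](=O)[O-])ON1C`, `CC[C@H]1[C@H](C(F)(F)F)[C@@H]([N+](=O)[O-])ON1C`, `CC[C@@H]1[C@H]([N+](=O)[O-])[C@@H](C(F)(F)F)ON1C` and `CC[C@@H]1[C@@H]([N+](=O)[O-])[C@H](C(F)(F)F)ON1C`.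

The forecaster reasoned that the nitro group would leave C4 as the most electron-deficient site of the alkene and that O1 would be the most nucleophilic end of the nitrone. It reasoned that the best match of charges would therefore be O1 with C4 and C8 with C2. The forecaster expected that the reversed pairing would bring the trifluoromethyl group next to the ethyl group on C8 and that both of its paths would lie clearly higher. The forecaster judged that the endo approach would bring the nitro group close to the methyl group on N5 and that exo would be slightly easier than endo in both pairs. The barriers should then rise from the exo nitro-bearing carbon at carbon path through its endo partner and the exo nitro-bearing carbon at oxygen path to the endo nitro-bearing carbon at oxygen path.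

What follows is electronic energy at ωB97M-V/def2-TZVP on geometries from B3LYP-D3(BJ)/def2-SVP in the gas phase, with each barrier counted from the separated molecules, wherever nothing else is named. The blind forecast that the barriers would rise in the order the exo nitro-bearing carbon at carbon path, the endo nitro-bearing carbon at carbon path, the exo nitro-bearing carbon at oxygen path and the endo nitro-bearing carbon at oxygen path does not hold: in rising order of the barrier in electronic energy above the separated molecules at ωB97M-V/def2-TZVP//B3LYP-D3(BJ)/def2-SVP in the gas phase: the endo nitro-bearing carbon at carbon path, 1.7 kcal/mol; the exo nitro-bearing carbon at carbon path, 4.0 kcal/mol, and the exo nitro-bearing carbon at oxygen path, 4.0 kcal/mol, about the same; the endo nitro-bearing carbon at oxygen path, 6.4 kcal/mol.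

For the two paths that place the nitro-bearing carbon at carbon, the barrier in electronic energy above the separated molecules at ωB97M-V/def2-TZVP//B3LYP-D3(BJ)/def2-SVP in the gas phase of the exo nitro-bearing carbon at carbon path lies 2.3 kcal/mol above that of the endo nitro-bearing carbon at carbon path. The endo nitro-bearing carbon at carbon path is favoured over the exo nitro-bearing carbon at carbon path, of the paths computed. Across the two pairings, the barrier in electronic energy above the separated molecules at ωB97M-V/def2-TZVP//B3LYP-D3(BJ)/def2-SVP in the gas phase of the exo nitro-bearing carbon at oxygen path lies 2.3 kcal/mol above that of the endo nitro-bearing carbon at carbon path. In the endo forms, the barrier in electronic energy above the separated molecules at ωB97M-V/def2-TZVP//B3LYP-D3(BJ)/def2-SVP in the gas phase of the endo nitro-bearing carbon at oxygen path lies 4.7 kcal/mol above that of the endo nitro-bearing carbon at carbon path. The four paths span a range of 4.7 kcal/mol between the lowest and the highest value of the barrier in electronic energy above the separated molecules at ωB97M-V/def2-TZVP//B3LYP-D3(BJ)/def2-SVP in the gas phase in the series.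

How far have the new bonds come at these saddle points? Charges are IAO charges and bond orders are Wiberg bond orders in the IAO basis, at B3LYP-D3(BJ)/def2-SVP. In the calculation, C8-C4 has covered 44% of the way to its product bond order at the transition state of the endo nitro-bearing carbon at oxygen path, and O1-C2 has covered 32% of the way to its product bond order. For the exo form of that pairing, C8-C4 has covered 44% of the way to its product bond order at the transition state of the exo nitro-bearing carbon at oxygen path, and O1-C2 has covered 33% of the way to its product bond order. In the second pairing, C8-C2 has covered 32% of the way to its product bond order at the transition state of the exo nitro-bearing carbon at carbon path, and O1-C4 has covered 47% of the way to its product bond order. Its endo form has these values: C8-C2 has covered 35% of the way to its product bond order at the transition state of the endo nitro-bearing carbon at carbon path, and O1-C4 has covered 45% of the way to its product bond order. The transition state is early in all four paths.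

The two alkene carbons can now be set side by side, path by path. The optimised structures have C4 with a charge of -0.24 e at the transition state of the endo nitro-bearing carbon at oxygen path and C2 with a charge of -0.04 e. Beside these stand C4 with a charge of -0.23 e at the transition state of the exo nitro-bearing carbon at oxygen path and C2 with a charge of -0.05 e. The second pairing shows C2 with a charge of -0.19 e at the transition state of the exo nitro-bearing carbon at carbon path and C4 with a charge of -0.09 e. With it go C2 with a charge of -0.17 e at the transition state of the endo nitro-bearing carbon at carbon path and C4 with a charge of -0.10 e.

The products remain. For these four rings, in rising order of the reaction energy in electronic energy between the separate, relaxed molecules of the two sides at ωB97M-V/def2-TZVP//B3LYP-D3(BJ)/def2-SVP in the gas phase: the exo nitro-bearing carbon at oxygen path, -41.7 kcal/mol; the endo nitro-bearing carbon at oxygen path, -38.5 kcal/mol; the endo nitro-bearing carbon at carbon path, -37.3 kcal/mol; the exo nitro-bearing carbon at carbon path, -36.2 kcal/mol. Does the reaction energy go along with the barrier here? Among the four paths, in three of the five pairs that differ in both, the lower barrier in electronic energy above the separated molecules at ωB97M-V/def2-TZVP//B3LYP-D3(BJ)/def2-SVP in the gas phase goes with the higher reaction energy between the separate, relaxed molecules of the two sides, in the other two with the lower: the two do not go one way together.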